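`C[C@@H:5](c1ccoc1)[OH:1].C[N:4]=[CH2:8]`

Two bonds have to break, H5-C5 at the carbon that carries the ring and O1-H1 at the oxygen, and two have to form, H5-C8 and H1-N4. Each hydrogen moves from the alcohol to the imine: H5 goes from C5 to C8, and H1 goes from O1 to N4. Written out with these labels, the step is `C[C@@H:5](c1ccoc1)[OH:1].C[N:4]=[CH2:8]>>C[C:5](c1ccoc1)=[O:1].C[NH:4][CH3:8]`.

As drawn, from left to right, this step is an uncatalysed transfer of two hydrogens from an alcohol to an imine.

What else changes in the drawing? C5-O1 rises to a double bond, and C8-N4 drops to a single bond. The methyl group on C5, the methyl group on N4 and the five-membered ring on C5 stand alike on both sides.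

How high is the saddle point of this step? The saddle point and the minima on both sides were optimised at B3LYP-D3(BJ)/def2-SVP, and every other level here is a single point on those geometries. Here the level is B3LYP-D3(BJ)/def2-SVP in the gas phase, energies are told in electronic energy and a barrier is measured from the separated molecules, save where something else is named. For the transfer of H1 and H5, the calculation gives a barrier of 16.1 kcal/mol above the separated molecules, in electronic energy at B3LYP-D3(BJ)/def2-SVP in the gas phase.

And where do the ketone and the amine stand against the alcohol and the imine? Between the two sides lies a reaction energy of -16.2 kcal/mol between the separate, relaxed molecules of the two sides, in electronic energy at B3LYP-D3(BJ)/def2-SVP in the gas phase.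

What becomes of these numbers when the structures stay as they are and only the level changes? The first single point uses M06-2X/6-31G(d). It yields a barrier of 24.1 kcal/mol above the separated molecules, in electronic energy at M06-2X/6-31G(d)//B3LYP-D3(BJ)/def2-SVP in the gas phase. Set against the level of the geometry, going from B3LYP-D3(BJ)/def2-SVP to M06-2X/6-31G(d)//B3LYP-D3(BJ)/def2-SVP, in electronic energy in the gas phase, raises the barrier, counted from the separated molecules, by 8.0 kcal/mol. The step as a whole comes to a reaction energy of -15.5 kcal/mol between the separate, relaxed molecules of the two sides, in electronic energy at M06-2X/6-31G(d)//B3LYP-D3(BJ)/def2-SVP in the gas phase.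

What does a second single point give, this time with PBE0-D3(BJ)/def2-TZVP? For the saddle point, the answer is a barrier of 18.7 kcal/mol above the separated molecules, in electronic energy at PBE0-D3(BJ)/def2-TZVP//B3LYP-D3(BJ)/def2-SVP in the gas phase. The step as a whole stands at a reaction energy of -15.4 kcal/mol between the separate, relaxed molecules of the two sides, in electronic energy at PBE0-D3(BJ)/def2-TZVP//B3LYP-D3(BJ)/def2-SVP in the gas phase. Once more set against the level of the geometry, going from B3LYP-D3(BJ)/def2-SVP to PBE0-D3(BJ)/def2-TZVP//B3LYP-D3(BJ)/def2-SVP, in electronic energy in the gas phase, raises the barrier, counted from the separated molecules, by 2.6 kcal/mol. Outside that comparison, ωB97M-V/def2-TZVP, which benchmarks usually find more accurate, gives this step a barrier of 27.1 kcal/mol on the same geometries.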